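The furan ring of `C=C/C=C/[c:2]1o[cH:6][cH:8][cH:9]1` carries a butadienyl chain on C2, and C6, on the other side of the ring oxygen, bears a hydrogen. In `O=C(C(F)(F)F)[CH:5]=[CH2:4]` the trifluoroacetyl group stands on C5, and C4 is the methylene end of the double bond. The reaction as drawn is `C=C/C=C/[c:2]1o[cH:6][cH:8][cH:9]1.O=C(C(F)(F)F)[CH:5]=[CH2:4]>>C=C/C=C/[C@@:2]12O[C@@H:6]([CH:8]=[CH:9]1)[C@H:5](C(=O)C(F)(F)F)[CH2:4]2`. As drawn, from left to right, this step is a Diels-Alder reaction. Two bonds form, C2-C4 and C6-C5, and they close a six-membered carbon ring that the ring oxygen bridges between C2 and C6. C2-C9, C8-C6 and C4-C5 each drop to a single bond, and C9-C8 rises to a double bond. The butadienyl chain keeps both of its double bonds as drawn.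

The saddle point and the minima on both sides were optimised at B3LYP-D3(BJ)/def2-SVP, and each other level here is a single point on those geometries. At the saddle point the reacting atoms form a ring of six atoms, and the arrangement is exo, with the trifluoroacetyl carbonyl group s-cis to the C4-C5 double bond. How high is this saddle point, where does the product lie relative to the separated molecules, and how far do these numbers differ from level to level?

Energies are given in electronic energy at B3LYP-D3(BJ)/def2-SVP in the gas phase and a barrier is counted from the separated molecules, unless something else is named. The calculation finds a barrier of 14.5 kcal/mol at B3LYP-D3(BJ)/def2-SVP in the gas phase, in electronic energy, above the separated molecules. For the step as a whole there is a reaction energy of -3.1 kcal/mol at B3LYP-D3(BJ)/def2-SVP in the gas phase, in electronic energy, between the separate, relaxed molecules of the two sides.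

Next stands B3LYP/def2-SVP, with a barrier of 24.0 kcal/mol at B3LYP/def2-SVP//B3LYP-D3(BJ)/def2-SVP in the gas phase, in electronic energy, above the separated molecules. The step then carries a reaction energy of 5.5 kcal/mol at B3LYP/def2-SVP//B3LYP-D3(BJ)/def2-SVP in the gas phase, in electronic energy, between the separate, relaxed molecules of the two sides. At B3LYP-D3(BJ)/def2-SVP, in electronic energy, the D3(BJ) dispersion term lowers the barrier, counted from the separated molecules, by 9.5 kcal/mol.

The remaining single point assigns the saddle point a barrier of 19.1 kcal/mol at ωB97X-D/def2-TZVP//B3LYP-D3(BJ)/def2-SVP in the gas phase, in electronic energy, above the separated molecules. The two sides are then separated by a reaction energy of -6.2 kcal/mol at ωB97X-D/def2-TZVP//B3LYP-D3(BJ)/def2-SVP in the gas phase, in electronic energy, between the separate, relaxed molecules of the two sides. From B3LYP-D3(BJ)/def2-SVP to ωB97X-D/def2-TZVP//B3LYP-D3(BJ)/def2-SVP the barrier, counted from the separated molecules, rises by 4.6 kcal/mol; both barriers are in electronic energy in the gas phase.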